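`Cn1cc(OC(F)(F)F)[n:1][c:7]1[N:3]=[N+:2]=[N-:4]`

Notes to self, on one azide and its ring. The azide group sits on C7, a ring carbon flanked by two ring nitrogens: N1 and the nitrogen carrying the methyl group. N1 has no substituent, and its other neighbour is the ring carbon carrying the trifluoromethoxy group. Along the azide chain, C7 is bonded to N3, N3 to N2, and N2 to the terminal nitrogen N4. The step as drawn: `Cn1cc(OC(F)(F)F)[n:1][c:7]1[N:3]=[N+:2]=[N-:4]>>Cn1cc(OC(F)(F)F)[n:1]2[c:7]1[n:3][n:2][n:4]2`. As drawn, from left to right, this step is an azide-tetrazole ring closure. The one bond drawn as forming is N1-N4, which joins the ring nitrogen to the far end of the azide. The product has a new five-membered ring fused to the old five-membered ring.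

What does it cost to reach the saddle point from the open azide? How far does that number move when I change the kind of energy, and when I change the level on fixed geometries? And where does the step end up?

First the convention: the level is ωB97M-V/def2-TZVP//B3LYP-D3(BJ)/def2-SVP in the gas phase and the energies are given in electronic energy, unless something else is named; a barrier is counted from the reactant at its lowest located minimum. The climb to the N1-N4 closure comes out as a barrier of 26.4 kcal/mol in electronic energy above the reactant at its lowest located minimum at ωB97M-V/def2-TZVP//B3LYP-D3(BJ)/def2-SVP in the gas phase.

Now the kinds of energy, one at a time. With zero-point energy included, the calculation has a barrier of 26.0 kcal/mol in electronic energy with zero-point energy above the reactant at its lowest located minimum at ωB97M-V/def2-TZVP//B3LYP-D3(BJ)/def2-SVP in the gas phase. The enthalpy of activation is the enthalpy of the saddle point minus that of the reactant minimum, with the thermal terms counted at both points. For this step the saddle point sits at a barrier of 25.3 kcal/mol in enthalpy above the reactant at its lowest located minimum at ωB97M-V/def2-TZVP//B3LYP-D3(BJ)/def2-SVP in the gas phase. Going from electronic energy to enthalpy at B3LYP-D3(BJ)/def2-SVP in the gas phase lowers the barrier, counted from the reactant at its lowest located minimum, by 1.1 kcal/mol. Free energy is next, and the step shows a barrier of 26.8 kcal/mol in free energy (harmonic, 1 atm) above the reactant at its lowest located minimum at ωB97M-V/def2-TZVP//B3LYP-D3(BJ)/def2-SVP in the gas phase. Moving to the molar standard state, I note a barrier of 26.8 kcal/mol in free energy (harmonic, 1 M) above the reactant at its lowest located minimum at ωB97M-V/def2-TZVP//B3LYP-D3(BJ)/def2-SVP in the gas phase. The treatment of low modes comes after that, with a barrier of 26.6 kcal/mol in free energy (low modes after Grimme, 1 atm) above the reactant at its lowest located minimum at ωB97M-V/def2-TZVP//B3LYP-D3(BJ)/def2-SVP in the gas phase. Its molar counterpart is a barrier of 26.6 kcal/mol in free energy (low modes after Grimme, 1 M) above the reactant at its lowest located minimum at ωB97M-V/def2-TZVP//B3LYP-D3(BJ)/def2-SVP in the gas phase.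

Next, the same geometries under other methods. With the saddle point and the minima on both sides kept as optimised at B3LYP-D3(BJ)/def2-SVP, the barrier in electronic energy above the reactant at its lowest located minimum in the gas phase comes to 28.9 kcal/mol at B3LYP-D3(BJ)/def2-SVP, 25.0 kcal/mol at B3LYP-D3(BJ)/6-31G(d), 27.9 kcal/mol at M06-2X/6-31G(d), 28.7 kcal/mol at PBE0-D3(BJ)/def2-SVP and 26.4 kcal/mol at ωB97M-V/def2-TZVP. Taken one at a time, going from B3LYP-D3(BJ)/def2-SVP to B3LYP-D3(BJ)/6-31G(d)//B3LYP-D3(BJ)/def2-SVP, in electronic energy in the gas phase, lowers the barrier, counted from the reactant at its lowest located minimum, by 3.9 kcal/mol. Then, going from B3LYP-D3(BJ)/def2-SVP to M06-2X/6-31G(d)//B3LYP-D3(BJ)/def2-SVP, in electronic energy in the gas phase, moves the barrier, counted from the reactant at its lowest located minimum, by 1.0 kcal/mol, which counts as about the same. And going from B3LYP-D3(BJ)/def2-SVP to PBE0-D3(BJ)/def2-SVP//B3LYP-D3(BJ)/def2-SVP, in electronic energy in the gas phase, moves the barrier, counted from the reactant at its lowest located minimum, by 0.2 kcal/mol, which counts as about the same.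

Last come the continuum solvent models. Going from the gas phase to a conductor-like polarizable continuum model of toluene at B3LYP-D3(BJ)/def2-SVP, in electronic energy, moves the barrier, counted from the reactant at its lowest located minimum, by 0.4 kcal/mol, which counts as about the same, and going from the gas phase to the SMD (solvation model based on density) continuum model of toluene at B3LYP-D3(BJ)/def2-SVP, in electronic energy, lowers the barrier, counted from the reactant at its lowest located minimum, by 1.1 kcal/mol. Going from the gas phase to a conductor-like polarizable continuum model of acetonitrile at B3LYP-D3(BJ)/def2-SVP, in electronic energy, moves the barrier, counted from the reactant at its lowest located minimum, by 0.8 kcal/mol, which counts as about the same, and going from the gas phase to the SMD (solvation model based on density) continuum model of acetonitrile at B3LYP-D3(BJ)/def2-SVP, in electronic energy, lowers the barrier, counted from the reactant at its lowest located minimum, by 1.7 kcal/mol.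

Now the end of the step. The closure has a 17.4 kcal/mol reaction energy in electronic energy between the minima at the two ends of the path at B3LYP-D3(BJ)/def2-SVP in the gas phase. It also has an 11.4 kcal/mol reaction energy in electronic energy between the minima at the two ends of the path at ωB97M-V/def2-TZVP//B3LYP-D3(BJ)/def2-SVP in the gas phase.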